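Let us start with what is on the board. The reactant is `CCC(C)(C)C#N`, with labels `CC[C:1](C)(C)[C:3]#[N:5]`. C1 is a carbon with four carbon neighbours: two methyl groups, an ethyl group, and C3 of the cyano group. C3 is triply bonded to N5, and N5 is the open end of the molecule. The product is `[C-:3]#[N+:5][C:1](C)(C)CC`: the same carbon skeleton around C1, but the two-atom unit is turned round, so that N5 now sits on C1 with a formal positive charge and C3 is the terminal atom with a formal negative charge. Two bonds change. C1-C3 breaks, and C1-N5 forms. The three reacting atoms make up a three-membered ring at the transition state.

What would we guess from the drawing alone? A forecaster who saw only the structures pictured C1 sliding sideways across the intact cyano unit. The forecaster reasoned that C1 would take on cation-like character there, and that the cyano unit would take on cyanide-like character. It reasoned that a carbon with three alkyl groups should carry positive charge well, so the barrier should be pulled down relative to a methyl shift. The forecaster thought the step would remain demanding all the same, since a strong carbon-carbon bond should have to be given up with no help from surroundings. On the sequence, the forecaster argued that C1 would have to detach from C3 before it could reach N5. The forecaster judged that the transition state should be late, since it held that the product would be the less stable isomer and that the new bond would still be long there. It expected a single saddle point with no intermediate, so the path should run in one stage.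

Now we walk along the path, and we need our conventions: the level is B3LYP-D3(BJ)/def2-SVP in the gas phase and the energies are given in electronic energy, unless something else is named; a barrier is counted from the minimum at the reactant end of the path. Also, by bond order is meant the Wiberg bond order in the IAO basis.

We look at the triangle near the reactant side and ask where C1 stands relative to its two partners. 24% into the stretch of the path in which the bonds change, the electronic energy at B3LYP-D3(BJ)/def2-SVP in the gas phase stands at 56.2 kcal/mol above the minimum at the reactant end of the path; C1-N5 is 2.17 Å long (bond order 0.19), C1-C3 is 1.76 Å long (0.70).

Where is the top of the climb? The calculation gives that the transition state lies at 43% of the stretch of the path in which the bonds change. On that position: the blind forecast that the transition state would be late does not hold: judged by how far the bond changes have come, the transition state is central.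

How high is it? The calculation gives a 62.8 kcal/mol barrier in electronic energy above the minimum at the reactant end of the path at B3LYP-D3(BJ)/def2-SVP in the gas phase. Beside it stands a 58.5 kcal/mol barrier in electronic energy above the minimum at the reactant end of the path at ωB97M-V/def2-TZVP//B3LYP-D3(BJ)/def2-SVP in the gas phase. On the height: the blind forecast of 36.0 kcal/mol for the barrier in electronic energy above the minimum at the reactant end of the path at B3LYP-D3(BJ)/def2-SVP in the gas phase came out 26.8 kcal/mol too low.

Next we ask how the two bonds share the stretch. According to the calculation, C1-C3 is half changed at 36% of the stretch of the path in which the bonds change, and C1-N5 is half changed at 57% of that stretch. On the sequence: the blind forecast that C1-C3 would change before C1-N5 along the path has the numbers leaning in its favour: they put C1-C3 ahead, though not by enough on every measure for a firm call. On the shape of the path: the forecast that the path would run in one stage holds: along the path the bonds change in one stage.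

Finally we look at the product end of the stretch, at what is left between C1 and C3 and at what N5 has taken over. 99% into the stretch of the path in which the bonds change, the electronic energy at B3LYP-D3(BJ)/def2-SVP in the gas phase stands at 34.0 kcal/mol above the minimum at the reactant end of the path; C1-N5 is 1.51 Å long (bond order 0.88), C1-C3 is 2.36 Å long (0.05).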